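`C[C:7](=O)[O:2]/[CH:8]=[C:1](/Cl)[C:6](C)=[O:4]>>C[C:7](=O)[O:4]/[C:6](C)=[C:1](/Cl)[CH:8]=[O:2]`

`C[C:7](=O)[O:2]/[CH:8]=[C:1](/CC#N)[C:6](C)=[O:4]>>C[C:7](=O)[O:4]/[C:6](C)=[C:1](/CC#N)[CH:8]=[O:2]`

As drawn, from left to right, either reaction is a 1,5-shift of an acyl group between the two oxygens of an enol ester of a 1,3-dicarbonyl compound.

What stays the same in both reactions is the frame and the acetyl group that moves. In the chloro member and the cyanomethyl member alike, the reactant is an enol acetate: C8 bears one hydrogen and the ester oxygen O2, C8 is double-bonded to C1, and C1 also carries a ketone carbon, C6, with its methyl group and its carbonyl oxygen O4. The acetyl carbon C7 sits on O2. In each reaction the bond O4-C7 forms and the bond O2-C7 breaks. In the drawing, C8-O2 rises to a double bond, C6-C1 rises to a double bond, O4-C6 drops to a single bond and C1-C8 drops to a single bond. The one group that differs stands on C1: a chlorine atom in the chloro member, a methylene carrying a cyano group in the cyanomethyl member. C1 is the middle atom of the chain O2, C8, C1, C6, O4, two bonds from each oxygen that takes part in the transfer. Each product carries the acetyl group on O4, with C6 now an enol carbon bearing the methyl group, C1 still bearing its own group, and C8 an aldehyde carbon with O2 as its carbonyl oxygen.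

Each structure is the one optimised at B3LYP-D3(BJ)/def2-SVP, whatever the level of its energy; the zero of both barriers is the reactant at its lowest located minimum; a gap is called only where it is larger than 1.0 kcal/mol; the barriers are given in electronic energy, in the gas phase.

At B3LYP-D3(BJ)/def2-SVP one finds a barrier of 14.3 kcal/mol for the chloro member and of 18.0 kcal/mol for the cyanomethyl member: the two lie 3.7 kcal/mol apart, and the chloro member has the lower barrier.

The barriers at B3LYP-D3(BJ)/def2-TZVP are 14.8 kcal/mol for the chloro member and 17.9 kcal/mol for the cyanomethyl member: the chloro member has the lower barrier, by 3.1 kcal/mol.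

The change from B3LYP-D3(BJ)/def2-SVP to B3LYP-D3(BJ)/def2-TZVP moves the chloro member's barrier by +0.5 kcal/mol and the cyanomethyl member's by -0.1 kcal/mol; the gap between the two, counted as the cyanomethyl member's barrier less the chloro member's, changes from +3.7 kcal/mol to +3.1 kcal/mol, by 0.6 kcal/mol.

Over 311 counted pairs, made of 235 reactions of this class, a gap moves by 0.3 kcal/mol in the median where a barrier moves by 0.3 kcal/mol (sizes alone), and by 0.7 kcal/mol or less in eight pairs of ten; of the 175 pairs whose gap is called at B3LYP-D3(BJ)/def2-SVP, the order at B3LYP-D3(BJ)/def2-TZVP is the same in 144, the reverse in none and too close to call in 31; the count takes in this pair too.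

With a further pair of the class in view, carry the gap over from B3LYP-D3(BJ)/def2-SVP to B3LYP-D3(BJ)/def2-TZVP unchanged and allow 0.7 kcal/mol, which covers eight cases of ten; a barrier's own median move, 0.3 kcal/mol, does not exceed a gap's 0.3 kcal/mol; how true either level is lies outside these numbers.

For this pair the gap's move is 0.6 kcal/mol: within the 0.7 kcal/mol that covers eight cases of ten; the pair's order holds: the chloro member has the lower barrier at B3LYP-D3(BJ)/def2-SVP and at B3LYP-D3(BJ)/def2-TZVP.

How often such an estimate holds was counted on some computed cases of the class; for further cases it may hold less often.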